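The drawn reaction is `C1(=Nc2c(C(C)(O1)C)cccc2)[C:2]#[CH:9].c1(OC)ccc(cc1)[N:6]=[N+:7]=[N-:4]>>c12c(N=C(OC2(C)C)[c:2]2[cH:9][n:6]([n:7][n:4]2)-c2ccc(cc2)OC)cccc1`. On the left, the substrate is a terminal alkyne: C9 bears a hydrogen and C2 is joined to a ring carbon. That ring carbon is bonded to a ring oxygen and, by a double bond, to a ring nitrogen. This six-membered ring closes through a carbon with two methyl groups and is fused to a benzene ring. The anisyl azide carries the chain N6, N7, N4 on another benzene ring, with N6 bonded to that ring and a methoxy group para to it. On the right, the new bonds are C9-N6 and C2-N4. The product holds a five-membered ring of two carbons and three nitrogens, with the methoxyphenyl group on one nitrogen and the six-membered ring on one carbon.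

In kind, the step is a cycloaddition of an azide to a terminal alkyne that gives the 1,4-triazole.

The forecaster had the structures, the bonds that change, the method and the questions, and no number. What barrier should such a step have? The forecaster reasoned that the ring carbon with its carbon-nitrogen double bond would act as a moderate acceptor on the alkyne. It reasoned that the para methoxy group would raise the highest occupied orbital of the azide. The forecaster expected this pairing to lower the barrier somewhat against a simple alkyl alkyne. It expected the bending of azide and alkyne to cost distortion energy all the same. The forecaster assumed that dispersion attraction between the two partners would help as well.

Which new bond should be shorter at the transition state? The forecaster reasoned that the acceptor would polarise the alkyne and make C9 the electrophilic end. It expected N6 to carry the largest coefficient in the highest occupied orbital of the azide. Charge flow from azide to alkyne should then advance C9-N6. The forecaster expected C2-N4 to lag and thought C2 would build up negative charge stabilised by the attached ring.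

Both geometries and energies are those of OrbMol v2, a neural network potential. The potential imitates ωB97M-V/def2-TZVPD. Geometries and energies both include a correction from a small network taught on like steps at the potential's target DFT level. The scale is gas-phase electronic energy, from the isolated molecules.

How large is the barrier? The calculation shows an activation barrier of 17.2 kcal/mol. The blind forecast of 16.0 kcal/mol for the barrier lay 1.2 kcal/mol too low. For the step as drawn there is an energy change of -77.3 kcal/mol between the separated, relaxed molecules of both sides. One initial conformer lies behind the barrier.

The charges and the Wiberg bond orders were taken from GFN2-xTB. How far have the bonds changed at the transition state? The two new contacts carry a C9-N6 bond order of 0.27 at the saddle and a C2-N4 bond order of 0.22. Beside them stand a C9-C2 bond order of 2.55, an N6-N7 bond order of 1.43 and an N7-N4 bond order of 2.12.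

How long are the new bonds? The product has C9-N6 measuring 1.34 Å at the path's end and C2-N4 at 1.36 Å at the product end. For the bond at the terminal carbon, the optimised structure shows a C9-N6 separation of 2.07 Å at the saddle point. The forecast of 2.10 Å for C9-N6 came out 0.03 Å too long. The bond at the internal carbon comes out with C2-N4 measuring 2.23 Å in the transition state. The guess of 2.25 Å for C2-N4 came out 0.02 Å too long.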